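We start with the groups around the reacting atoms in `C[N-:6][N+:7]#[C:3]C(F)(F)F.C[C:2]#[C:8]C=O>>C[n:6]1[n:7][c:3](C(F)(F)F)[c:2](C)[c:8]1C=O`. On the first partner a methyl group sits on N6 and a trifluoromethyl group sits on C3, with N7 between them. N6 carries the formal negative charge and N7 the formal positive one. On the alkyne a methyl group sits on C2 and an aldehyde group sits on C8. Two new bonds close the ring: C3-C2 forms, and N6-C8 forms. The product holds a five-membered ring.

The step drawn here, read from left to right, is a 1,3-dipolar cycloaddition of a nitrile imine to an alkyne.

What should we expect from these structures before we see any number? The forecaster reasoned that two new sigma bonds and a conjugated ring would repay the lost alkyne pi bond. It thought the dipole a high-energy species, and it expected a strongly exothermic step. For the barrier, the forecaster judged that the aldehyde group would make the alkyne a good partner for the nitrogen end of the dipole. It reasoned that the trifluoromethyl group should make C3 more electrophilic toward the alkyne. It expected the same group to make N6 slightly less nucleophilic. The methyl group on C2 should raise the barrier a little.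

So how high is the climb? The level is ωB97M-V/def2-TZVP//B3LYP-D3(BJ)/def2-SVP in the gas phase and the energies are given in electronic energy, unless something else is named; a barrier is counted from the separated molecules. The calculation finds a 4.8 kcal/mol barrier in electronic energy above the separated molecules at ωB97M-V/def2-TZVP//B3LYP-D3(BJ)/def2-SVP in the gas phase. The blind forecast of 12.0 kcal/mol for the barrier in electronic energy above the separated molecules at ωB97M-V/def2-TZVP//B3LYP-D3(BJ)/def2-SVP in the gas phase was 7.2 kcal/mol too high.

Now we go through the other kinds of energy for this same saddle point, starting from that bare electronic energy. First comes a 6.0 kcal/mol barrier in electronic energy with zero-point energy above the separated molecules at ωB97M-V/def2-TZVP//B3LYP-D3(BJ)/def2-SVP in the gas phase. Next we reach a 5.3 kcal/mol barrier in enthalpy above the separated molecules at ωB97M-V/def2-TZVP//B3LYP-D3(BJ)/def2-SVP in the gas phase. Then stands a 20.8 kcal/mol barrier in free energy (harmonic, 1 atm) above the separated molecules at ωB97M-V/def2-TZVP//B3LYP-D3(BJ)/def2-SVP in the gas phase. With the low modes treated differently, we reach a 20.2 kcal/mol barrier in free energy (low modes after Grimme, 1 atm) above the separated molecules at ωB97M-V/def2-TZVP//B3LYP-D3(BJ)/def2-SVP in the gas phase.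

A standard state is the reference to which a free energy is tied: a fixed pressure for a gas, a fixed concentration for a dissolved species. Moving to the molar standard state, we have an 18.9 kcal/mol barrier in free energy (harmonic, 1 M) above the separated molecules at ωB97M-V/def2-TZVP//B3LYP-D3(BJ)/def2-SVP in the gas phase. Keeping that standard state and the Grimme treatment, we reach an 18.3 kcal/mol barrier in free energy (low modes after Grimme, 1 M) above the separated molecules at ωB97M-V/def2-TZVP//B3LYP-D3(BJ)/def2-SVP in the gas phase.

Where does the step lead? We find a reaction energy in electronic energy between the minima at the two ends of the path at B3LYP-D3(BJ)/def2-SVP in the gas phase that comes to -111.2 kcal/mol. We also have a reaction energy in electronic energy between the minima at the two ends of the path at ωB97M-V/def2-TZVP//B3LYP-D3(BJ)/def2-SVP in the gas phase that comes to -113.4 kcal/mol. Last comes a reaction energy in electronic energy between the separate, relaxed molecules of the two sides at ωB97M-V/def2-TZVP//B3LYP-D3(BJ)/def2-SVP in the gas phase that comes to -119.7 kcal/mol. The blind forecast of -76.0 kcal/mol for the reaction energy in electronic energy between the separate, relaxed molecules of the two sides at ωB97M-V/def2-TZVP//B3LYP-D3(BJ)/def2-SVP in the gas phase was 43.7 kcal/mol too high.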